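`c1ccc([C:7]#[N+:4][CH2-:3])cc1.CS[C:1]#[CH:6]>>CS[C:1]1=[CH:6][C:7](c2ccccc2)=[N:4][CH2:3]1`

`c1ccc([C:7]#[N+:4][CH2-:3])cc1.CC[C:1]#[CH:6]>>CC[C:1]1=[CH:6][C:7](c2ccccc2)=[N:4][CH2:3]1`

As drawn, from left to right, either reaction is a 1,3-dipolar cycloaddition of a nitrile ylide to an alkyne.

The methylthio member and the ethyl member differ in one group, the substituent on C1 of the alkyne. In the methylthio member, sulfur is bonded to C1 and carries a methyl group. In the ethyl member, a methylene carbon is bonded to C1 and carries a methyl group. The changed group sits directly on C1, an atom that gains a bond. The other partner is identical in both reactions: a nitrile ylide with a phenyl ring on C7, N4 in the middle of the chain and C3 as its methylene end. N4 bears the formal positive charge and C3 the formal negative one. Each alkyne is terminal, with a hydrogen on C6. In both reactions, C7-C6 forms and C3-C1 forms; those are two new bonds, and no bond breaks as drawn. C6-C1 is triple in the alkyne and drawn double in the product, and C7-N4 is drawn triple in the nitrile ylide and double in the product. Each product is a five-membered ring of four carbons and one nitrogen, with one carbon-carbon double bond and one carbon-nitrogen double bond. The phenyl ring and the changed group both stay on the ring.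

The numbers compared are electronic energies in the gas phase; no structure is optimised anew for either level: the geometries are those of B3LYP-D3(BJ)/def2-SVP; two barriers that lie 1.0 kcal/mol or less apart count as too close to call; the two barriers have one kind of zero: the separated molecules. At M06-2X/def2-TZVP the barrier is 5.4 kcal/mol for the methylthio member and 10.2 kcal/mol for the ethyl member, a gap of 4.8 kcal/mol with the methylthio member as the lower. At ωB97M-V/def2-TZVP one finds a barrier of 5.3 kcal/mol for the methylthio member and of 9.8 kcal/mol for the ethyl member; the methylthio member's is the lower by 4.5 kcal/mol. From M06-2X/def2-TZVP to ωB97M-V/def2-TZVP the methylthio member's barrier moves by -0.1 kcal/mol and the ethyl member's by -0.4 kcal/mol; taken as the ethyl member's barrier less the methylthio member's, the gap is +4.8 kcal/mol at M06-2X/def2-TZVP and +4.5 kcal/mol at ωB97M-V/def2-TZVP, a move of 0.3 kcal/mol. Across 173 counted pairs of 185 reactions in this class, by size, the median move is 0.4 kcal/mol for a barrier and 0.2 kcal/mol for a gap, and eight gaps of ten move by 0.3 kcal/mol or less; the order that is called at M06-2X/def2-TZVP, in 101 pairs, stands at ωB97M-V/def2-TZVP in 97, is turned round in none and is too close to call in 4; this pair is among those counted. When a further pair of the class is taken up, what the gap is at M06-2X/def2-TZVP serves as the estimate at ωB97M-V/def2-TZVP, and 0.3 kcal/mol is what eight of ten keep within; the barriers themselves move at least twice as far: 0.4 kcal/mol in the median against 0.2 kcal/mol; how true either level is lies outside these numbers. The gap of this pair moves by 0.3 kcal/mol, which lies within the 0.3 kcal/mol of eight in ten; the methylthio member has the lower barrier at M06-2X/def2-TZVP and at ωB97M-V/def2-TZVP alike: the order holds.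

How often such an estimate holds was counted on some computed cases of the class; for further cases it may hold less often.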